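A: The bonds to make and break in `[H]/N=[C:1](/C(N)=O)[C:9](=[O:7])[NH:6]C>>[O+:7]#[C-:9].[H]/N=[C:1](/C(N)=O)[NH:6]C` are these: N6-C1 forms, and C9-C1 and N6-C9 break. C9-O7 rises to a triple bond, as the structures are drawn.

B: Walk me through the atoms. What does C1 carry in the reactant?

A: C1 is the imine carbon. It carries the imine nitrogen, a primary amide group and C9. C9 is the carbonyl carbon of the second amide group, bonded to O7 and to N6, and N6 carries a methyl group and one hydrogen.

B: So N6 passes from C9 to C1, and C9 leaves with O7 as carbon monoxide. The other product is an amidine, in which C1 carries N6, the imine nitrogen and the primary amide group.

A: Yes. The imine nitrogen and the primary amide group stand on both sides of the arrow, and none of their bonds is on our list. At the transition state, N6, C1 and C9 form a three-membered ring, and C9-O7 lies outside it.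

B: Then I have three questions. Where does the transition state lie? Do the bonds change together or one after the other? And how high is the barrier?

A: We need two conventions for the answers. Barriers are counted from the minimum at the reactant end of the path; unless something else is named they are given in electronic energy, in the gas phase, at B3LYP-D3(BJ)/def2-SVP. Bond orders are Wiberg bond orders in the IAO basis and charges are IAO charges.

B: Good. What should I look at on the way up?

A: Take the ring of N6, C1 and C9, and watch its three edges. At 50% of the stretch of the path in which the bonds change the electronic energy at B3LYP-D3(BJ)/def2-SVP in the gas phase is 74.1 kcal/mol above the minimum at the reactant end of the path, with N6-C1 at 1.68 Å (bond order 0.60), C9-C1 at 1.51 Å (0.87), N6-C9 at 1.76 Å (0.59).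

B: Where, then, does the transition state stand?

A: The transition state lies at 54% of the stretch of the path in which the bonds change, and judged by how far the bond changes have come, the transition state is central.

B: And how high is it?

A: The calculation has a barrier in electronic energy above the minimum at the reactant end of the path at B3LYP-D3(BJ)/def2-SVP in the gas phase that comes to 74.9 kcal/mol. Beside it stands a barrier in electronic energy above the minimum at the reactant end of the path at ωB97M-V/def2-TZVP//B3LYP-D3(BJ)/def2-SVP in the gas phase that comes to 75.1 kcal/mol.

B: Now the sequence. The edge between the two carbons is the one that separates C1 from the departing carbon monoxide unit. How does it compare with the two edges at N6?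

A: Along the path C9-C1 lags behind N6-C1, and along the path C9-C1 lags behind N6-C9.

B: Where on the stretch does each of the three reach its midpoint?

A: N6-C9 is half changed at 48% of the stretch of the path in which the bonds change, N6-C1 is half changed at 51% of that stretch, and C9-C1 is half changed at 72% of that stretch.

B: Let us go to the close of the stretch. Look at C9, which carries O7, and at its distances to C1 and N6. Then look at the edge between N6 and C1. What does the molecule show there?

A: At 100% of the stretch of the path in which the bonds change the electronic energy at B3LYP-D3(BJ)/def2-SVP in the gas phase is 28.0 kcal/mol above the minimum at the reactant end of the path, with N6-C1 at 1.37 Å (bond order 1.17), C9-C1 at 2.36 Å (0.06), N6-C9 at 2.54 Å (0.06). The point at 100% of that stretch is not the path's end: its energy stands 14.4 kcal/mol above the minimum at the product end of the path. The step as a whole carries a reaction energy in electronic energy between the minima at the two ends of the path at B3LYP-D3(BJ)/def2-SVP in the gas phase that comes to 13.6 kcal/mol.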